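The question is which bonds change in the step `O=[c:5]1[o:2][c:1](-c2ccc(-c3ccccc3Cl)cc2)[n:3][s:6]1>>O=[C:5]=[O:2].Clc1ccccc1-c1ccc([C:1]#[N+:3][S-:6])cc1` and how high its barrier is.

C1-O2 and S6-C5 have to break, and no new bond joins atoms that stood apart. C1-N3 rises to a triple bond and C5-O2 rises to a double bond. Those four bonds are the whole of the change.

The reactant `O=[c:5]1[o:2][c:1](-c2ccc(-c3ccccc3Cl)cc2)[n:3][s:6]1` is a five-membered ring, and going round it one meets C5, O2, C1, N3 and S6. C5 carries the carbonyl oxygen outside the ring and is joined to O2 and S6. C1 is joined to O2 and N3 and carries the ring's only substituent. That substituent is a phenyl ring linked at its para position to a second phenyl ring, and the second ring has a chlorine ortho to the link between them. No bond of this biaryl group changes in the step, and the group stays on C1. In the reactant as drawn, no atom bears a formal charge.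

Cutting C1-O2 and S6-C5 divides the ring into two fragments, so one molecule enters the step and two leave it. One fragment holds C5, O2 and the carbonyl oxygen: this is carbon dioxide, `O=[C:5]=[O:2]`, with C5 doubly bonded to both oxygens. The other fragment holds C1, N3 and S6 as an open chain, with the nitrogen-sulfur bond kept, and it is `[S-:6][N+:3]#[C:1]c1ccc(-c2ccccc2Cl)cc1`. In that product C1 is triply bonded to N3, N3 bears a formal positive charge and S6 a formal negative one, and the molecule as a whole is neutral. All atoms of the reactant are found again in the two products, and the five-membered ring is gone from both. What remains to settle is the height of the saddle point between reactant and products.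

No structure was relaxed in a solvent: each number there rests on single points at the gas-phase geometries and is set against the gas phase; energies are electronic, at B3LYP-D3(BJ)/def2-SVP, the barrier counted from the minimum at the reactant end of the path; 0.5 kcal/mol or less counts as about the same. The calculation gives this fragmentation a barrier of 33.7 kcal/mol in the gas phase. In acetonitrile the conductor-like model lowers the barrier by 1.1 kcal/mol and SMD lowers it by 1.5 kcal/mol. In toluene the conductor-like model lowers the barrier by 0.6 kcal/mol and SMD lowers it by 0.9 kcal/mol. In the conductor-like model the barrier comes out about the same in acetonitrile and in toluene: 0.5 kcal/mol apart. The charges are IAO charges. The labelled atoms are C1, O2, N3, C5 and S6 of the reactant as drawn, and at them C1-O2 and S6-C5 break while C1-N3 and C5-O2 gain bond order. Signs aside, the labelled atoms bear 0.19 e less charge at the transition state than at the reactant end of the path. Take 100 steps computed alike whose labelled atoms bear over 0.10 e less charge, signs aside, at the transition state: acetonitrile in the conductor-like model lowers the barrier in 31 of them, leaves it about the same in 35 and raises it in 34; this step is among the 31 with the lower barrier; in SMD acetonitrile lowers this step's barrier. This step's gas-phase barrier is better taken from ωB97M-V/def2-TZVP, which on the same geometries gives 41.4 kcal/mol.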